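In `c1cc(/[CH:6]=[CH:4]\[CH2:5][SiH3:9])co1>>c1cc([C@@H:6]([SiH3:9])[CH:4]=[CH2:5])co1`, does Si9 let go of C5 before it has a real hold on C6?

As drawn, from left to right, this step is a 1,3-silyl shift of an allylsilane.

Reading the drawing first. The furan ring is attached through one of its carbons to C6. In the reactant, C6 is double-bonded to C4, C4 is single-bonded to C5, and C5 carries the silyl group. In the product, the silyl group sits on C6, which keeps the furan ring and stays bonded to C4, while C4 and C5 make up a terminal vinyl group. Si9-C6 forms and Si9-C5 breaks. C5-C4 rises to a double bond and C4-C6 drops to a single bond. The ring is the same on both sides, five atoms with one oxygen among them. Silicon has to cross the three-carbon chain from one end to the other.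

Note to self on terms: by bond order is meant the Wiberg bond order in the IAO basis, by charge the IAO charge, at B3LYP-D3(BJ)/def2-SVP.

What stays open? How long are the two silicon-carbon bonds at the saddle point, how far has each one come, and where between the two ends of the path does the saddle point stand? Does charge shift as silicon crosses? And what does the whole thing cost?

Lengths come first, and the yardsticks are Si9-C5 at 1.90 Å at the reactant end of the path and Si9-C6 at 1.92 Å at the product end of the path. The optimised saddle point has lengths of 2.41 Å for Si9-C6 and 2.43 Å for Si9-C5 at the transition state, along with a single imaginary frequency of 302i cm-1.

Distance is one measure of progress. What do the bond orders say? Here the saddle point has a bond order of 0.21 for Si9-C6 at the transition state and a bond order of 0.21 for Si9-C5. In terms of progress, Si9-C6 has made 22% of its change in bond order, and Si9-C5 has made 79% of its change in bond order. On the sequence, along the path Si9-C5 changes before Si9-C6, and the path runs in one stage.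

And the two bonds of the chain, C5-C4 and C4-C6? The calculation has a bond order of 1.28 for C5-C4 at the transition state and a bond order of 1.22 for C4-C6.

Where does that place the saddle point overall? On average the two forming and breaking bonds stand at 50% of their change in bond order, and the transition state is central. The calculation also assigns a synchronicity of 0.43 at the transition state.

Now the charge question. For the migrating atom, the values are 0.63 e on Si9 at the reactant end of the path and 0.73 e on Si9 at the transition state. For the carbon that receives it, they are -0.16 e on C6 at the reactant end of the path and -0.26 e on C6 at the transition state. For the carbon it leaves, they are -0.51 e on C5 at the reactant end of the path and -0.42 e on C5 at the transition state.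

Then the cost. Convention for these notes: barriers are counted from the reactant at its lowest located minimum; unless something else is named they are given in free energy (harmonic, 1 M), in the gas phase, at ωB97M-V/def2-TZVP//B3LYP-D3(BJ)/def2-SVP. The calculation gives a 48.1 kcal/mol barrier in free energy (harmonic, 1 M) above the reactant at its lowest located minimum at ωB97M-V/def2-TZVP//B3LYP-D3(BJ)/def2-SVP in the gas phase.

Where does the step end? It closes with a reaction energy of 3.8 kcal/mol in free energy (harmonic, 1 M) between the separate, relaxed molecules of the two sides at ωB97M-V/def2-TZVP//B3LYP-D3(BJ)/def2-SVP in the gas phase.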